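Which bonds have to be made and broken in `CS[C@]1(C)C[C@H:6]2[N:8]=[N:9][C@@H:2]1[CH:1]=[N:4]2>>CS[C@]1(C)C[CH:6]=[N:4][CH:1]=[CH:2]1.[N:9]#[N:8]`? The step drawn here, read from left to right, is a retro-Diels-Alder loss of dinitrogen from the bicyclic adduct of an azine and an alkene. Start with the breaking: C2-N9 and N8-C6 have to break, and no bond has to be made between atoms that were apart.

What is the reactant, then? It is a bicycle with two bridgehead carbons, C2 and C6, each bearing one hydrogen. Three bridges of two atoms join them. One bridge is N8 and N9, with a double bond between them; N9 is bonded to C2 and N8 to C6. The second bridge is C1 and N4, again with a double bond between them; C1 bears one hydrogen and is bonded to C2, while N4 is bonded to C6. The third bridge holds no labelled atom: it is a methylene group bonded to C6 and a quaternary carbon bonded to C2. That quaternary carbon bears a methyl group and a methylthio group, and you will find no changing bond at either of them.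

What happens to the bonds that stay? Four of them change their order. N9-N8 rises to a triple bond, so the two nitrogens end as a separate molecule of dinitrogen. C2-C1 rises to a double bond. C6-N4 rises to a double bond as well. N4-C1 drops to a single bond.

And what do you hold at the end? In place of the bicycle there is one six-membered ring of five carbons and N4. C1, C2 and C6 each bear one hydrogen, and N4 bears none. Of the three stereocentres drawn in the reactant, the quaternary carbon remains as the one stereocentre of the product.

B3LYP-D3(BJ)/def2-SVP for energies, geometries and harmonic frequencies alike, an ideal gas at 298.15 K and 1 atm; in this class one molecule passes through the saddle point, and barriers count from the reactant at its lowest located minimum. Added here are the changes in zero-point energy and thermal enthalpy and the entropy term, which is minus the temperature times the change in entropy. A correction of -1.7 kcal/mol leads from 7.0 kcal/mol in electronic energy to 5.3 kcal/mol in free energy. Over 214 counted reactions of the class: a median of -2.2 kcal/mol, -2.4 kcal/mol to -1.9 kcal/mol for four in five; here it lies over that range. For a further reaction of the class: its electronic barrier less 2.2 kcal/mol, margin 0.3 kcal/mol: enough in at least four of five counted reactions. Here: 4.8 kcal/mol with the median correction, 5.3 kcal/mol by the calculation: 0.5 kcal/mol apart, outside the margin.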